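`CCC(=O)[C@H:8]([O:3][CH:6]=[CH2:1])[CH:7]=[CH2:4]`

Student: When somebody quotes "the barrier" for this rearrangement, which number do they mean?

Tutor: Begin with the bonds. C1-C4 forms and O3-C8 breaks. Around them the drawn structures shift their multiple bonds: C6-O3 rises to a double bond, C8-C7 rises to a double bond, C1-C6 drops to a single bond, and C7-C4 drops to a single bond. The reactant `CCC(=O)[C@H:8]([O:3][CH:6]=[CH2:1])[CH:7]=[CH2:4]` holds a vinyl ether and a vinyl group on the same carbon, C8, which also bears the propanoyl group. The product `CCC(=O)/[CH:8]=[CH:7]/[CH2:4][CH2:1][CH:6]=[O:3]` is an open chain with an aldehyde at one end. At the transition state the reacting atoms form a ring of six atoms, in a boat shape, with the propanoyl carbonyl group s-cis to the forming C8-C7 double bond.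

So there is one saddle point. How high does it stand, and how does the answer depend on what is counted as energy and on the level used?

A convention comes before any value: energies are given in electronic energy at ωB97M-V/def2-TZVP//B3LYP-D3(BJ)/def2-SVP in the gas phase, unless something else is named, and a barrier is counted from the reactant at its lowest located minimum. On that footing the calculation finds a barrier of 36.9 kcal/mol in electronic energy above the reactant at its lowest located minimum at ωB97M-V/def2-TZVP//B3LYP-D3(BJ)/def2-SVP in the gas phase.

Now walk through the kinds of energy. With the vibrational ground state included, the same saddle point has a barrier of 35.4 kcal/mol in electronic energy with zero-point energy above the reactant at its lowest located minimum at ωB97M-V/def2-TZVP//B3LYP-D3(BJ)/def2-SVP in the gas phase. The enthalpy of activation is the difference in enthalpy between the transition state and the reactant, that is, the electronic energy difference with zero-point and thermal terms added on both sides. For this step it comes out as a barrier of 35.1 kcal/mol in enthalpy above the reactant at its lowest located minimum at ωB97M-V/def2-TZVP//B3LYP-D3(BJ)/def2-SVP in the gas phase. The harmonic free energy is next, with a barrier of 35.9 kcal/mol in free energy (harmonic, 1 atm) above the reactant at its lowest located minimum at ωB97M-V/def2-TZVP//B3LYP-D3(BJ)/def2-SVP in the gas phase. What happens when the low modes are treated after Grimme? The optimised structures then yield a barrier of 35.7 kcal/mol in free energy (low modes after Grimme, 1 atm) above the reactant at its lowest located minimum at ωB97M-V/def2-TZVP//B3LYP-D3(BJ)/def2-SVP in the gas phase. As a shift, going from electronic energy to free energy (low modes after Grimme, 1 atm) at B3LYP-D3(BJ)/def2-SVP in the gas phase lowers the barrier, counted from the reactant at its lowest located minimum, by 1.2 kcal/mol.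

Next, the level of theory. What does each level make of identical structures? Here, keeping the structures of the saddle point and of the minima on both sides as B3LYP-D3(BJ)/def2-SVP gave them, the barrier in electronic energy above the reactant at its lowest located minimum in the gas phase is 28.4 kcal/mol at B3LYP-D3(BJ)/def2-SVP, 27.0 kcal/mol at B3LYP-D3(BJ)/6-31G(d), 31.6 kcal/mol at PBE0-D3(BJ)/def2-TZVP, 37.1 kcal/mol at ωB97X-D/def2-SVP and 36.9 kcal/mol at ωB97M-V/def2-TZVP. Each of these can also be read against the level of the geometry. For the other small basis, in electronic energy in the gas phase, the change from B3LYP-D3(BJ)/def2-SVP to B3LYP-D3(BJ)/6-31G(d)//B3LYP-D3(BJ)/def2-SVP lowers the barrier, counted from the reactant at its lowest located minimum, by 1.4 kcal/mol. For the second functional, in electronic energy in the gas phase, the change from B3LYP-D3(BJ)/def2-SVP to PBE0-D3(BJ)/def2-TZVP//B3LYP-D3(BJ)/def2-SVP raises the barrier, counted from the reactant at its lowest located minimum, by 3.3 kcal/mol. For the third, in electronic energy in the gas phase, the change from B3LYP-D3(BJ)/def2-SVP to ωB97X-D/def2-SVP//B3LYP-D3(BJ)/def2-SVP raises the barrier, counted from the reactant at its lowest located minimum, by 8.7 kcal/mol.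

One item remains, the standard state. Does it matter for a step in which one molecule becomes one molecule? With the harmonic treatment the computed answer is a barrier of 35.9 kcal/mol in free energy (harmonic, 1 M) above the reactant at its lowest located minimum at ωB97M-V/def2-TZVP//B3LYP-D3(BJ)/def2-SVP in the gas phase.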